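`C[O:2][CH:9](C)[CH:6](N)[C:7](=O)O`

Read the drawing first. C9 carries the methoxy oxygen O2 and a methyl group. The carbon next to it, C6, carries the amino group and the carboxyl carbon C7. The step as drawn is `C[O:2][CH:9](C)[CH:6](N)[C:7](=O)O>>C[O:2][CH:6](N)[CH:9](C)[C:7](=O)O`. The methoxy group and the carboxyl group trade places between these two neighbouring carbons. So C9-C7 forms, C6-O2 forms, C6-C7 breaks and C9-O2 breaks. At the transition state the reacting atoms form a ring of four atoms: C6, C9, C7 and O2.

From these structures one would expect a very high barrier. A four-centre exchange should force bonds to be made and broken at once in a cramped arrangement. The forecaster reasoned that a neutral molecule in the gas phase would pay dearly for that. The forecaster reasoned that the lone pairs on oxygen would let it bridge two carbons at little cost. It expected C9-O2 to loosen before C6-C7 had moved much. The carboxyl carbon C7 was thought to migrate through an electron-poor bridge and to lag behind. With the oxygen bridge coming first and the carbon shift second, the path should run in two stages through a single saddle. The transition state should be central since the overall exchange would be close to degenerate.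

Now to the calculation. Barriers are counted from the minimum at the reactant end of the path; unless something else is named they are given in electronic energy, in the gas phase, at B3LYP-D3(BJ)/def2-SVP. Throughout, by bond order is meant the Wiberg bond order in the IAO basis.

Follow the path from the reactant end. With an eye on C6-C7 and C9-O2, 25% into the stretch of the path in which the bonds change, the electronic energy at B3LYP-D3(BJ)/def2-SVP in the gas phase stands at 53.1 kcal/mol above the minimum at the reactant end of the path; C9-C7 is 2.64 Å long (bond order 0.02), C6-O2 is 2.28 Å long (0.05), C6-C7 is 2.29 Å long (0.49), C9-O2 is 1.46 Å long (0.89). Where does the transition state lie? The transition state lies at 51% of the stretch of the path in which the bonds change. The blind forecast that the transition state would be central holds: judged by how far the bond changes have come at the transition state, 49% on average (under 40% early, over 60% late), the transition state is central; the per cent of the stretch says where it lies on the way, which is another measure.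

How high is that saddle? The calculation gives a 91.5 kcal/mol barrier in electronic energy above the minimum at the reactant end of the path at ωB97M-V/def2-TZVP//B3LYP-D3(BJ)/def2-SVP in the gas phase. Beside it stands an 84.7 kcal/mol barrier in electronic energy above the minimum at the reactant end of the path at B3LYP-D3(BJ)/def2-SVP in the gas phase. The blind forecast of 68.0 kcal/mol for the barrier in electronic energy above the minimum at the reactant end of the path at B3LYP-D3(BJ)/def2-SVP in the gas phase came out 16.7 kcal/mol too low.

Do the bonds change together or one after the other? Along the path C6-C7 changes before C6-O2. C6-C7 reaches half of its change at 26% of the stretch of the path in which the bonds change, and C6-O2 reaches half of its change at 71% of that stretch. On the timing at the two breaking bonds, the blind forecast that C9-O2 would change before C6-C7 along the path has the numbers leaning against it: they put C6-C7 ahead, though not by enough on every measure for a firm call. The forecast that the path would run in two stages does not hold: along the path the bonds change in one stage.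

The bonds to read next are C9-C7 and C6-O2: 74% into the stretch of the path in which the bonds change, the electronic energy at B3LYP-D3(BJ)/def2-SVP in the gas phase stands at 55.0 kcal/mol above the minimum at the reactant end of the path; C9-C7 is 1.91 Å long (bond order 0.75), C6-O2 is 1.94 Å long (0.52), C6-C7 is 2.63 Å long (0.01), C9-O2 is 2.21 Å long (0.06). At 74% of that stretch the path is not yet at its end: the energy there lies 59.6 kcal/mol above the minimum at the product end of the path. The step has a reaction energy of -4.6 kcal/mol in electronic energy between the minima at the two ends of the path at B3LYP-D3(BJ)/def2-SVP in the gas phase.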